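The question: for the step `Cl[C:3]1=[CH:1]C[CH:9]=[CH:8]1.C/[N:7]=[CH:6]/C1CCC1>>C[N:7]1[C@H:1]2C[C@H:9]([CH:8]=[C:3]2Cl)[C@H:6]1C1CCC1`, what is the barrier, and how far does that number depend on the way it is quoted?

In the diene `Cl[C:3]1=[CH:1]C[CH:9]=[CH:8]1` the chlorine sits on C3, right next to C1, which is one end of the diene. The other end is C9, and a methylene group links C1 and C9, closing a five-membered ring. In the heterodienophile `C/[N:7]=[CH:6]/C1CCC1` a methyl group sits on N7 and a cyclobutyl group on C6. Two bonds form: C9-C6 forms and C1-N7 forms. As drawn, C6-N7, C3-C1 and C9-C8 each drop to a single bond, while C8-C3 rises to a double bond.

The step drawn here, read from left to right, is a hetero-Diels-Alder reaction of a diene with a heterodienophile.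

The forecaster reasoned that an unactivated partner of this kind would pair poorly with the diene. It expected the cyclobutyl and methyl groups to obstruct the forming bonds a little. The forecaster thought the chlorine on C3 would change the barrier only slightly. It concluded that the barrier would exceed that of a cyclopentadiene addition to an activated alkene. For the overall energy, the forecaster reasoned that trading two pi bonds for two new single bonds would release energy. It expected the lost carbon-nitrogen double bond and the bicyclic product to take some of that back. The forecaster judged that the step would still run strongly downhill.

Now to the numbers. The setting, unless another is named: electronic energy, ωB97M-V/def2-TZVP//B3LYP-D3(BJ)/def2-SVP, the gas phase, with a barrier measured from the separated molecules.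

The calculation places the saddle point at a barrier of 23.3 kcal/mol at ωB97M-V/def2-TZVP//B3LYP-D3(BJ)/def2-SVP in the gas phase, in electronic energy, above the separated molecules. The blind forecast of 25.0 kcal/mol for the barrier in electronic energy above the separated molecules at ωB97M-V/def2-TZVP//B3LYP-D3(BJ)/def2-SVP in the gas phase turned out 1.7 kcal/mol too high, which counts as a hit.

The first thing to vary is the level of theory: with the saddle point and the minima on both sides kept as optimised at B3LYP-D3(BJ)/def2-SVP, the barrier in electronic energy above the separated molecules in the gas phase comes to 18.6 kcal/mol at B3LYP-D3(BJ)/def2-SVP, 23.3 kcal/mol at M06-2X/def2-TZVP, 15.9 kcal/mol at PBE0-D3(BJ)/def2-SVP and 23.3 kcal/mol at ωB97M-V/def2-TZVP. Two of these values can also be read as shifts from the level of the geometry. Set against B3LYP-D3(BJ)/def2-SVP, M06-2X/def2-TZVP//B3LYP-D3(BJ)/def2-SVP raises the barrier, counted from the separated molecules, by 4.7 kcal/mol; both barriers are in electronic energy in the gas phase. Set against B3LYP-D3(BJ)/def2-SVP, PBE0-D3(BJ)/def2-SVP//B3LYP-D3(BJ)/def2-SVP lowers the barrier, counted from the separated molecules, by 2.7 kcal/mol; both barriers are in electronic energy in the gas phase.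

The medium is the last thing varied, with two continuum treatments for each of two solvents. At B3LYP-D3(BJ)/def2-SVP, in electronic energy, a conductor-like polarizable continuum model of acetonitrile in place of the gas phase raises the barrier, counted from the separated molecules, by 1.4 kcal/mol. With the second treatment of that solvent, at B3LYP-D3(BJ)/def2-SVP, in electronic energy, the SMD (solvation model based on density) continuum model of acetonitrile in place of the gas phase raises the barrier, counted from the separated molecules, by 2.0 kcal/mol. The other solvent comes next. At B3LYP-D3(BJ)/def2-SVP, in electronic energy, a conductor-like polarizable continuum model of toluene in place of the gas phase moves the barrier, counted from the separated molecules, by 0.7 kcal/mol: the two values count as about the same. With its second treatment, at B3LYP-D3(BJ)/def2-SVP, in electronic energy, the SMD (solvation model based on density) continuum model of toluene in place of the gas phase raises the barrier, counted from the separated molecules, by 1.8 kcal/mol.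

Where does the step lead? The path ends with a reaction energy of -14.7 kcal/mol at ωB97M-V/def2-TZVP//B3LYP-D3(BJ)/def2-SVP in the gas phase, in electronic energy, between the minima at the two ends of the path. The geometry's own level yields a reaction energy of -12.2 kcal/mol at B3LYP-D3(BJ)/def2-SVP in the gas phase, in electronic energy, between the minima at the two ends of the path. The whole step has a reaction energy of -19.6 kcal/mol at ωB97M-V/def2-TZVP//B3LYP-D3(BJ)/def2-SVP in the gas phase, in electronic energy, between the separate, relaxed molecules of the two sides. The blind forecast of -18.0 kcal/mol for the reaction energy in electronic energy between the separate, relaxed molecules of the two sides at ωB97M-V/def2-TZVP//B3LYP-D3(BJ)/def2-SVP in the gas phase turned out 1.6 kcal/mol too high, which counts as a hit.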